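`C[Si](C)(C)[C@H:7]1[CH:5]=[C:2](C(F)(F)F)[O:8]1>>C[Si](C)(C)/[CH:7]=[CH:5]/[C:2](C(F)(F)F)=[O:8]`

`N#Cc1cccc([C@H:7]2[CH:5]=[C:2](C(F)(F)F)[O:8]2)c1>>N#Cc1cccc(/[CH:7]=[CH:5]/[C:2](C(F)(F)F)=[O:8])c1`

As drawn, from left to right, either reaction is a four-electron ring opening of a 2H-oxete.

What stays the same in the trimethylsilyl member and the 3-cyanophenyl member is the ring: four atoms, one oxygen and three carbons, with a carbon-carbon double bond inside it. The labels read alike in both drawings. C2 carries a trifluoromethyl group, is bonded to O8 and is double-bonded to C5. C5 carries one hydrogen. C7 closes the ring: it is bonded to C5 and O8, and it carries one hydrogen and the group that differs.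

One bond breaks, O8-C7, and the ring opens there. No new bond forms between atoms that were apart. O8-C2 rises to a double bond, C2-C5 drops to a single bond and C5-C7 rises to a double bond.

The one change is the group on C7. In the trimethylsilyl member, C7 is bonded directly to the silicon of a trimethylsilyl group. In the 3-cyanophenyl member, C7 is bonded directly to a benzene ring, with a cyano group at the meta position of that ring. Either way the group sits right on an atom that loses a bond.

Each product is an open chain: a trifluoromethyl ketone with its carbonyl at C2 and O8, and the C5-C7 double bond drawn trans. The varied group stays on C7, and the stereocentre drawn there is gone.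

Both kinds of energy are asked on one set of geometries, optimised at B3LYP-D3(BJ)/def2-SVP, with the harmonic frequencies from there; the two barriers have one kind of zero: the reactant at its lowest located minimum; the numbers compared are barriers at B3LYP-D3(BJ)/def2-SVP in the gas phase; a gap is called only where it is larger than 1.0 kcal/mol; a free energy here means 298.15 K and an ideal gas at 1 atm for every molecule.

The barriers in electronic energy are 25.5 kcal/mol for the trimethylsilyl member and 16.9 kcal/mol for the 3-cyanophenyl member; the 3-cyanophenyl member's is the lower by 8.6 kcal/mol.

In free energy the calculation gives 22.9 kcal/mol for the trimethylsilyl member and 15.8 kcal/mol for the 3-cyanophenyl member: the two lie 7.1 kcal/mol apart, and the 3-cyanophenyl member has the lower barrier.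

With the change of the kind of energy the trimethylsilyl member's barrier moves by -2.6 kcal/mol and the 3-cyanophenyl member's by -1.1 kcal/mol; the 3-cyanophenyl member's barrier less the trimethylsilyl member's makes a gap of -8.6 kcal/mol before the change and of -7.1 kcal/mol after, a move of 1.5 kcal/mol.

With 368 pairs of 264 reactions of this class counted, the same change of the kind of energy moves a barrier by 1.9 kcal/mol in the median and a pair's gap by 0.4 kcal/mol, sizes without sign; eight of ten gaps move by 1.0 kcal/mol or less; of the 296 pairs whose gap is called in electronic energy, the order is kept in free energy by 282, turned round by none and too close to call for 14; the count holds this pair too.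

If a further pair of this class is in question, the gap in electronic energy carries over to free energy as it is, within 1.0 kcal/mol in eight cases of ten; the barriers themselves move at least twice as far: 1.9 kcal/mol in the median against 0.4 kcal/mol; how true the harmonic treatment is lies outside these numbers.

The gap of this pair moves by 1.5 kcal/mol, which lies beyond the 1.0 kcal/mol of eight in ten; the 3-cyanophenyl member has the lower barrier in electronic energy and in free energy alike: the order holds.

How often such an estimate holds was counted on some computed cases of the class; for further cases it may hold less often.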